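Look first at what sits on the reacting atoms. In `O=[C:7]=[CH:8]Cl`, C8 carries a chlorine and a hydrogen, and C7 beside it carries only the oxygen. In `CC(C)[C:5](C)=[C:9]=O`, C5 carries a methyl and an isopropyl group, and C9 beside it carries only the oxygen. What can these two molecules do with each other? Here is the reaction as drawn: `O=[C:7]=[CH:8]Cl.CC(C)[C:5](C)=[C:9]=O>>CC(C)[C@@:5]1(C)[C:7](=O)[C@H:8](Cl)[C:9]1=O`. As drawn, from left to right, this step is a [2+2] cycloaddition of two ketenes to a cyclobutane-1,3-dione. You can read the bond changes straight off the drawing. C8-C9 forms and C7-C5 forms. C8-C7 drops to a single bond. C5-C9 drops to a single bond. The ring of the product has four carbons.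

What should the climb cost? The forecaster reasoned that the methyl and isopropyl groups on C5 would raise the cost of the C7-C5 bond. It also expected the loss of two cumulene pi bonds to push the barrier up. It assumed that no catalyst or solvent would assist charge separation. And the energy of the whole reaction? The forecaster expected the reaction to release energy. It reasoned that two carbon-carbon single bonds would replace two weak pi bonds of the cumulenes. It thought that two ordinary ketone carbonyls would replace the less stable ketene carbonyls. It expected the four-membered ring to work against this gain.

Now to the calculation. What follows is electronic energy at ωB97M-V/def2-TZVP on geometries from B3LYP-D3(BJ)/def2-SVP in the gas phase wherever nothing else is named, with each barrier counted from the separated molecules. For this step the calculation gives a barrier in electronic energy above the separated molecules at ωB97M-V/def2-TZVP//B3LYP-D3(BJ)/def2-SVP in the gas phase that comes to 24.6 kcal/mol. On the height of the climb, the blind forecast of 23.0 kcal/mol for the barrier in electronic energy above the separated molecules at ωB97M-V/def2-TZVP//B3LYP-D3(BJ)/def2-SVP in the gas phase was 1.6 kcal/mol too low, which counts as a hit. The two sides of the reaction are separated by a reaction energy of -34.7 kcal/mol in electronic energy between the separate, relaxed molecules of the two sides at ωB97M-V/def2-TZVP//B3LYP-D3(BJ)/def2-SVP in the gas phase. The blind forecast of -26.0 kcal/mol for the reaction energy in electronic energy between the separate, relaxed molecules of the two sides at ωB97M-V/def2-TZVP//B3LYP-D3(BJ)/def2-SVP in the gas phase was 8.7 kcal/mol too high.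

So where do you start counting? A second starting point gives a barrier in electronic energy above the complex of the two partners at ωB97M-V/def2-TZVP//B3LYP-D3(BJ)/def2-SVP in the gas phase that comes to 28.8 kcal/mol. Now turn to the level of the geometries themselves. Counted from the complex of the two partners the barrier in electronic energy at B3LYP-D3(BJ)/def2-SVP in the gas phase is 6.1 kcal/mol higher than counted from the separated molecules. The depth of the complex is no sharp number here: in a double-zeta basis close partners borrow each other's basis functions, and that lowers both the complex and the transition state by a few kcal/mol against the separated molecules.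

What happens when you keep the geometries and change the level? The barrier in electronic energy above the separated molecules in the gas phase, always with the saddle point and the minima on both sides as optimised at B3LYP-D3(BJ)/def2-SVP, comes to 18.3 kcal/mol at B3LYP-D3(BJ)/def2-SVP, 25.1 kcal/mol at B3LYP/6-31G(d), 18.1 kcal/mol at B3LYP-D3(BJ)/6-31G(d), 24.8 kcal/mol at M06-2X/def2-TZVP and 24.6 kcal/mol at ωB97M-V/def2-TZVP. Now take each level in turn against the one that made the geometries. First, set against B3LYP-D3(BJ)/def2-SVP, B3LYP/6-31G(d)//B3LYP-D3(BJ)/def2-SVP raises the barrier, counted from the separated molecules, by 6.9 kcal/mol, both in electronic energy in the gas phase. Next, set against B3LYP-D3(BJ)/def2-SVP, B3LYP-D3(BJ)/6-31G(d)//B3LYP-D3(BJ)/def2-SVP moves the barrier, counted from the separated molecules, by 0.1 kcal/mol, which counts as about the same, both in electronic energy in the gas phase. Then, set against B3LYP-D3(BJ)/def2-SVP, M06-2X/def2-TZVP//B3LYP-D3(BJ)/def2-SVP raises the barrier, counted from the separated molecules, by 6.5 kcal/mol, both in electronic energy in the gas phase.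

And what does a surrounding medium do? Going from the gas phase to a conductor-like polarizable continuum model of acetonitrile at B3LYP-D3(BJ)/def2-SVP, in electronic energy, lowers the barrier, counted from the separated molecules, by 3.3 kcal/mol, and going from the gas phase to the SMD (solvation model based on density) continuum model of acetonitrile at B3LYP-D3(BJ)/def2-SVP, in electronic energy, lowers the barrier, counted from the separated molecules, by 3.4 kcal/mol. Going from the gas phase to a conductor-like polarizable continuum model of toluene at B3LYP-D3(BJ)/def2-SVP, in electronic energy, lowers the barrier, counted from the separated molecules, by 1.7 kcal/mol, and going from the gas phase to the SMD (solvation model based on density) continuum model of toluene at B3LYP-D3(BJ)/def2-SVP, in electronic energy, lowers the barrier, counted from the separated molecules, by 1.2 kcal/mol.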